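`C/[N+:1]([CH2-:10])=[CH:3]/C.C[Se][CH:9]=[CH2:5]>>C[Se][C@H:9]1[CH2:10][N:1](C)[C@@H:3](C)[CH2:5]1`

`C/[N+:1]([CH2-:10])=[CH:3]/[C:8](C)=[O:6].C[Se][CH:9]=[CH2:5]>>C[Se][C@@H:9]1[CH2:10][N:1](C)[C@H:3]([C:8](C)=[O:6])[CH2:5]1`

One class holds both reactions shown: taken from left to right as drawn, either one is a 1,3-dipolar cycloaddition of an azomethine ylide to an alkene.

The single change between the two drawings is the group on C3: the methyl member has a methyl group there, the acetyl member an acetyl group. On the left-hand side of each reaction stand two molecules. One is the ylide: N1 carries a methyl group, is double-bonded to C3 and has a positive formal charge, and it is bonded to C10, a methylene end with a negative formal charge. The other is an alkene with a methylseleno group on C9 and a methylene end at C5. The right-hand side of each reaction is one neutral molecule, a saturated five-membered ring of N1, C3, C5, C9 and C10. It has two bonds that the left-hand side lacks: C3-C5 and C10-C9. No pair of atoms is parted; the double bonds C3-N1 and C5-C9 each drop to a single bond. The formal charges on N1 and C10 are gone. On both sides the changed group sits directly on C3, an atom whose bonds change, and next to N1. In the acetyl member it is attached through C8, and O6 stands one atom beyond that, on C8.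

Reaction energies are ranked with their signs, the more negative being the lower, and not ranked at 1.0 kcal/mol or less apart; either member's reaction energy is a difference between the separate, relaxed molecules of the two sides: right-hand side less left-hand side; reactants and products keep their gas-phase structures, and the solvent model is applied to these in a single-point calculation; what is compared throughout is the electronic reaction energy at B3LYP-D3(BJ)/def2-SVP.

The methyl member has a reaction energy of -67.2 kcal/mol in the gas phase, the acetyl member one of -50.1 kcal/mol: the methyl member is lower in reaction energy by 17.1 kcal/mol.

In a conductor-like polarizable continuum model of acetonitrile the reaction energy of the methyl member is -64.6 kcal/mol and that of the acetyl member -46.0 kcal/mol; the methyl member's reaction energy is the lower of the two, by 18.6 kcal/mol.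

Subtracting the methyl member's reaction energy from the acetyl member's gives the energy of a formal exchange: the acetyl member's reaction forwards, the methyl member's backwards.

The shifts from the gas phase to the conductor-like model of acetonitrile are +2.6 kcal/mol (the methyl member) and +4.1 kcal/mol (the acetyl member); the difference between the two changes by 1.5 kcal/mol, from +17.1 kcal/mol to +18.6 kcal/mol.

For 381 pairs from 354 reactions of the class, one reaction energy shifts by 4.3 kcal/mol and a pair's difference by 0.5 kcal/mol (median sizes); in eight pairs out of ten the difference changes by 1.0 kcal/mol at most; for the 298 pairs that can be ranked in the gas phase, the ranking in the conductor-like model of acetonitrile is the same in 280, reversed in none and too close to call in 18; this pair was itself counted.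

For a pair of the class that was not counted, the difference in the gas phase serves as the estimate in the conductor-like model of acetonitrile, to within 1.0 kcal/mol eight times out of ten; the ranking is kept in 280 of 298 ranked pairs; the 0.5 kcal/mol of a difference compares with 4.3 kcal/mol for a reaction energy on its own: at least double; the accuracy of the continuum model is not what these counts test.

This pair: a change of 1.5 kcal/mol in the difference, outside the 1.0 kcal/mol that covers eight pairs in ten; and the methyl member keeps the lower reaction energy from the gas phase to the conductor-like model of acetonitrile.

How often such an estimate holds was counted on some computed cases of the class; for further cases it may hold less often.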